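`CC(=O)[C@@]1(C)C[C@H:4]2[CH:6]=[N:8][C@:9]1(C)[N:7]=[N:2]2`

As drawn, C9 carries a methyl group and is bonded to a quaternary carbon that bears a second methyl group and an acetyl group. C4 carries one hydrogen and is bonded to a methylene group, which links it to that same quaternary carbon. C6 carries one hydrogen and is bonded to C4 and to N8. N2 and N7 carry no substituent: each is bonded to one bridgehead carbon and to the other nitrogen.

The reactant `CC(=O)[C@@]1(C)C[C@H:4]2[CH:6]=[N:8][C@:9]1(C)[N:7]=[N:2]2` is a bicycle with C4 and C9 as its bridgeheads. Three bridges of two atoms each join them: N2 and N7, linked by a double bond; C6 and N8, also linked by a double bond; and the methylene group with the quaternary carbon. The three rings of this bicycle each have six members.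

The change as drawn is `CC(=O)[C@@]1(C)C[C@H:4]2[CH:6]=[N:8][C@:9]1(C)[N:7]=[N:2]2>>CC(=O)[C@@]1(C)C[CH:4]=[CH:6][N:8]=[C:9]1C.[N:2]#[N:7]`. Two bonds break, C9-N7 and N2-C4, and the nitrogen bridge leaves as dinitrogen, `[N:2]#[N:7]`, in which N7-N2 rises to a triple bond. In the remaining skeleton, C9-N8 rises to a double bond, C6-N8 drops to a single bond and C4-C6 rises to a double bond. The drawings show which bonds differ between the two ends; the sequence of these changes lies outside what a drawing can show.

What remains is `CC(=O)[C@@]1(C)C[CH:4]=[CH:6][N:8]=[C:9]1C`. Its single ring has six members and holds two double bonds. N8 is the one nitrogen that stays in this ring. The methyl group stays on C9, the hydrogens stay on C4 and C6, and the methylene group stays on C4. The quaternary carbon stays bonded to C9 and to the methylene group, and it keeps its methyl group and its acetyl group.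

As drawn, this reaction is a retro-Diels-Alder loss of dinitrogen from the bicyclic adduct of an azine and an alkene; a card of that class is counted over 40 such reactions that we have computed ourselves, each with a path that joins its two ends; all of them start from the adduct of a 1,2,4-triazine and a 1,1-disubstituted alkene. A barrier counts from the minimum at the reactant end of the path; all energies are electronic, at ωB97M-V/def2-TZVP//B3LYP-D3(BJ)/def2-SVP in the gas phase. The card's barriers have a median of 10.2 kcal/mol; eight of ten lie between 9.3 kcal/mol and 11.2 kcal/mol. With each member left out in turn, the median of the others misses its barrier by 0.7 kcal/mol on the mean and comes within two kcal/mol for 100% of them. Left out in its turn, this reaction is given 10.3 kcal/mol. The barrier from the calculation itself is 9.5 kcal/mol. Against the card's middle eight tenths this barrier lies inside the span. At 0.8 kcal/mol too high, the estimate's miss is about as large as the card's mean error of 0.7 kcal/mol. At the saddle point, C9-N7 measures 1.80 Å to 1.87 Å in eight of ten of the card's reactions, 1.82 Å by the card's estimate and 1.81 Å in the calculation; N2-C4 measures 1.77 Å to 1.84 Å in eight of ten of the card's reactions, 1.82 Å by the card's estimate and 1.81 Å in the calculation. Judged by how far the bond changes have come, the transition state is early.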